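When `[N-]=[N+]=O` meets `C#Cc1ccc(Cl)cc1`, which alkyne carbon ends up bonded to oxygen? Written with its reacting atoms, the three-atom partner is `[N-:5]=[N+:6]=[O:2]`: a chain with O2 at one end, N5 at the other and N6 in the middle. The alkyne is `Clc1ccc([C:1]#[CH:4])cc1`. Its C1 carries the chlorine-bearing benzene ring, and its C4 carries a hydrogen. Each end of the chain can bond to either carbon, and two pairings result. Each path is named after the atom that the substituted carbon receives.

The substituted carbon at nitrogen path is drawn as `[N-:5]=[N+:6]=[O:2].Clc1ccc([C:1]#[CH:4])cc1>>Clc1ccc(-[c:1]2[n:5][n:6][o:2][cH:4]2)cc1`. Here O2-C4 forms and N5-C1 forms, and in the product `Clc1ccc(-c2conn2)cc1` the aryl-bearing carbon is bonded to nitrogen and the hydrogen-bearing carbon to oxygen. The substituted carbon at oxygen path is drawn as `[N-:5]=[N+:6]=[O:2].Clc1ccc([C:1]#[CH:4])cc1>>Clc1ccc(-[c:1]2[o:2][n:6][n:5][cH:4]2)cc1`. There O2-C1 forms and N5-C4 forms, and in `Clc1ccc(-c2cnno2)cc1` the aryl-bearing carbon is bonded to oxygen and the hydrogen-bearing carbon to nitrogen. Each product is a ring of five atoms. The two hold the same atoms and differ in which carbon is bonded to which end of the chain.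

How far have the new bonds come at each transition state? How high is each barrier? And what sets the two transition states apart?

The bonds are the place to begin. The charges are IAO charges and the bond orders are of Wiberg's kind, in the IAO basis, at B3LYP-D3(BJ)/def2-SVP. As for the position on the path, the transition state is early in both paths. Take the pairing that joins O2 to C4: O2-C4 has made 25% of its change in bond order at the transition state of the substituted carbon at nitrogen path, and N5-C1 has made 29% of its change in bond order. Then take the pairing that joins O2 to C1: O2-C1 has made 21% of its change in bond order at the transition state of the substituted carbon at oxygen path, and N5-C4 has made 32% of its change in bond order.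

Now the energies. Unless something else is named, an energy here is an electronic energy at ωB97M-V/def2-TZVP on geometries from B3LYP-D3(BJ)/def2-SVP in the gas phase and a barrier is counted from the separated molecules. For the height of each barrier, the calculation has this result: the barrier in electronic energy above the separated molecules at ωB97M-V/def2-TZVP//B3LYP-D3(BJ)/def2-SVP in the gas phase on the substituted carbon at nitrogen path, 30.0 kcal/mol, and that on the substituted carbon at oxygen path, 29.0 kcal/mol, are about the same. Expressed as a gap, the barrier in electronic energy above the separated molecules at ωB97M-V/def2-TZVP//B3LYP-D3(BJ)/def2-SVP in the gas phase of the substituted carbon at oxygen path and that of the substituted carbon at nitrogen path lie 0.9 kcal/mol apart, which counts as about the same. On the choice between the two, the substituted carbon at oxygen path and the substituted carbon at nitrogen path lie too close to name a winner. The two products can be compared as well: the reaction energy in electronic energy between the separate, relaxed molecules of the two sides at ωB97M-V/def2-TZVP//B3LYP-D3(BJ)/def2-SVP in the gas phase on the substituted carbon at nitrogen path, -44.8 kcal/mol, is higher than that on the substituted carbon at oxygen path, -46.0 kcal/mol.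

Where do the two transition states differ? Charge is one place to look. At the oxygen end of the chain, the charge on O2 at the transition state of the substituted carbon at oxygen path, -0.29 e, is more negative than that at the transition state of the substituted carbon at nitrogen path, -0.26 e. At the nitrogen end, the charge on N5 at the transition state of the substituted carbon at nitrogen path, -0.16 e, and that at the transition state of the substituted carbon at oxygen path, -0.14 e, are about the same. The alkyne carbons are next. One transition state has a charge of -0.03 e on C1 at the transition state of the substituted carbon at nitrogen path and a charge of -0.16 e on C4. Its counterpart has a charge of 0.02 e on C1 at the transition state of the substituted carbon at oxygen path and a charge of -0.20 e on C4.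

Do the two new bonds of a path keep pace? N5-C1 and O2-C4 are about equally far along at the transition state of the substituted carbon at nitrogen path.

A further pair of barrier values remains: the barrier in electronic energy above the separated molecules at B3LYP-D3(BJ)/def2-SVP in the gas phase on the substituted carbon at oxygen path, 23.2 kcal/mol, is lower than that on the substituted carbon at nitrogen path, 24.5 kcal/mol.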